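What does exchanging the tert-butyl group for a 1,3-dioxolan-2-yl group do to the barrier when diazomethane adds across a cyclopentene double bond?

Drawn with labels, the tert-butyl partner is `CC(C)(C)[C:9]1=[CH:4]CCC1` and the 1,3-dioxolan-2-yl partner is `C1C[CH:4]=[C:9](C2OCCO2)C1`, each with its group on C9 of the ring double bond and a hydrogen on C4. Diazomethane, `[CH2:3]=[N+:1]=[N-:7]`, brings its carbon C3 to C9 and its terminal nitrogen N7 to C4. For the tert-butyl member the whole reaction reads `[CH2:3]=[N+:1]=[N-:7].CC(C)(C)[C:9]1=[CH:4]CCC1>>CC(C)(C)[C@:9]12CCC[C@H:4]1[N:7]=[N:1][CH2:3]2`. C3-C9 forms and N7-C4 forms, and the group that varies sits directly on C9, an atom that gains a bond.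

The forecaster reasoned that the tert-butyl group would release electron density and make the alkene a poorer partner for a nucleophilic dipole. The forecaster argued that the two oxygens of the 1,3-dioxolan-2-yl group would withdraw density from C9 and make it a better acceptor for C3. It expected that group to be slimmer as well, easing the approach of the dipole. The forecaster concluded that the 1,3-dioxolan-2-yl member would have the lower barrier, and it guessed a size for the gap.

The setting, unless another is named: electronic energy, ωB97M-V/def2-TZVP//B3LYP-D3(BJ)/def2-SVP, the gas phase, with a barrier measured from the separated molecules. On the order of the two barriers, the blind forecast that the 1,3-dioxolan-2-yl member would have the lower barrier holds: the barrier in electronic energy above the separated molecules at ωB97M-V/def2-TZVP//B3LYP-D3(BJ)/def2-SVP in the gas phase for the 1,3-dioxolan-2-yl member, 15.4 kcal/mol, is lower than that for the tert-butyl member, 19.1 kcal/mol. The blind forecast of 2.5 kcal/mol for the gap by which the 1,3-dioxolan-2-yl member would lie below the other, both barriers taken in electronic energy above the separated molecules at ωB97M-V/def2-TZVP//B3LYP-D3(BJ)/def2-SVP in the gas phase, came out 1.2 kcal/mol too small, which counts as a hit. Stated from one member to the other, the barrier in electronic energy above the separated molecules at ωB97M-V/def2-TZVP//B3LYP-D3(BJ)/def2-SVP in the gas phase of the tert-butyl member lies 3.7 kcal/mol above that of the 1,3-dioxolan-2-yl member.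

The bond to ask about next is C3-C9, which ends on the atom carrying the varied group. C3-C9 at the transition state of the tert-butyl member, 2.30 Å, is longer than that bond at the transition state of the 1,3-dioxolan-2-yl member, 2.26 Å. Then comes N7-C4, at the other end of the dipole, and both forming bonds can be read side by side: the tert-butyl member shows lengths of 2.30 Å for C3-C9 and 2.26 Å for N7-C4 at the transition state of the tert-butyl member, and the 1,3-dioxolan-2-yl member shows lengths of 2.26 Å for C3-C9 and 2.28 Å for N7-C4 at the transition state of the 1,3-dioxolan-2-yl member.

How far has each bond come? By bond order is meant the Wiberg bond order in the IAO basis, at B3LYP-D3(BJ)/def2-SVP. The two members are about the same in the N7-C4 distance, the share of its change in bond order that C3-C9 has made and the share of its change in bond order that N7-C4 has made, all at the transition state. Within the 1,3-dioxolan-2-yl member, C3-C9 and N7-C4 are about equally far along at the transition state of the 1,3-dioxolan-2-yl member. The tert-butyl member gives the same kind of statement: C3-C9 and N7-C4 are about equally far along at the transition state of the tert-butyl member. As for the position on the path, the transition state is early in both members.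

At the end of the step stands the bicyclic product, and the reaction energy in electronic energy between the separate, relaxed molecules of the two sides at ωB97M-V/def2-TZVP//B3LYP-D3(BJ)/def2-SVP in the gas phase for the 1,3-dioxolan-2-yl member, -43.3 kcal/mol, is lower than that for the tert-butyl member, -38.5 kcal/mol. A second pair of barriers closes the answer: the barrier in electronic energy above the separated molecules at B3LYP-D3(BJ)/def2-SVP in the gas phase for the 1,3-dioxolan-2-yl member, 11.1 kcal/mol, is lower than that for the tert-butyl member, 15.4 kcal/mol.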